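Let us start with what stands on the board. The diene is `N#C[C:5]([CH:2]=[CH2:7])=[CH2:1]`, with a cyano group on C5, the inner carbon joined to both C1 and C2. Its two methylene ends are C1 and C7. The other partner in the nitro member is `C/[CH:9]=[CH:3]/[N+](=O)[O-]`, and in the cyano member it is `C/[CH:9]=[CH:3]/C#N`. In both, C9 bears a methyl group, and C3 bears the group that we vary. C3 is itself a reacting atom. It is one end of the new bond C7-C3, and the neighbouring C9 is one end of the new bond C1-C9. Two bonds form, and the reacting atoms make a ring of six at an exo transition state in each member. The whole change for the nitro member reads `N#C[C:5]([CH:2]=[CH2:7])=[CH2:1].C/[CH:9]=[CH:3]/[N+](=O)[O-]>>C[C@H:9]1[CH2:1][C:5](C#N)=[CH:2][CH2:7][C@@H:3]1[N+](=O)[O-]`, and the cyano member gives `C[C@H]1CC(C#N)=CC[C@@H]1C#N` in the same way.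

What would we say with only these drawings in hand? The forecaster reasoned that both partners are short of electrons, and that the dienophile's empty orbital would therefore govern the barrier. It reasoned that a nitro group pulls density out of the double bond more strongly than a cyano group. The forecaster thought that C9 would become the electrophilic end, while C3 would steady the charge that develops. It argued that the methyl group should act alike in both members. The forecaster concluded that only acceptor strength would separate the two, and it expected the nitro member to have the lower barrier.

Before any energy goes on the board, the convention: the level is ωB97M-V/def2-TZVP//B3LYP-D3(BJ)/def2-SVP in the gas phase and the energies are given in electronic energy, unless something else is named; a barrier is counted from the separated molecules. On the order of the two barriers, the blind forecast that the nitro member would have the lower barrier holds: the barrier in electronic energy above the separated molecules at ωB97M-V/def2-TZVP//B3LYP-D3(BJ)/def2-SVP in the gas phase for the cyano member, 19.9 kcal/mol, is higher than that for the nitro member, 17.1 kcal/mol. From one member to the other, the barrier in electronic energy above the separated molecules at ωB97M-V/def2-TZVP//B3LYP-D3(BJ)/def2-SVP in the gas phase of the cyano member lies 2.8 kcal/mol above that of the nitro member. The blind forecast of 3.0 kcal/mol for the gap by which the nitro member would lie below the other, both barriers taken in electronic energy above the separated molecules at ωB97M-V/def2-TZVP//B3LYP-D3(BJ)/def2-SVP in the gas phase, came out 0.2 kcal/mol too large, which counts as a hit.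

Now we walk to the saddle points and take the bonds one at a time. A word on the yardstick: bond orders are Wiberg bond orders in the IAO basis, at B3LYP-D3(BJ)/def2-SVP. The varied group stands on C3. We ask about C7-C3, and then about its companion C1-C9. In the calculation, at the transition state of the nitro member, C1-C9 is further along than C7-C3. With the other group in place, at the transition state of the cyano member, C7-C3 is less advanced than C1-C9. As for the place on the path, the transition state is early in both members. Setting the members side by side, we find that the two members are about the same in the mean share of their change in bond order that the two forming bonds have made, the share of its change in bond order that C7-C3 has made, the share of its change in bond order that C1-C9 has made and the synchronicity, all at the transition state.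

Where does each step end? At the product side, the reaction energy in electronic energy between the separate, relaxed molecules of the two sides at ωB97M-V/def2-TZVP//B3LYP-D3(BJ)/def2-SVP in the gas phase for the nitro member, -49.8 kcal/mol, is lower than that for the cyano member, -46.8 kcal/mol. One more look, at the geometry's own level: the barrier in electronic energy above the separated molecules at B3LYP-D3(BJ)/def2-SVP in the gas phase for the nitro member, 9.8 kcal/mol, is lower than that for the cyano member, 13.1 kcal/mol.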